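What sits on the reacting atoms? The drawing has to answer that first: `CO[C:7]([CH2:9][C@H:6](c1ccccc1)[CH:2]=[CH2:5])=[CH2:4]>>CO[C:7](=[CH2:9])[CH2:4][CH2:5]/[CH:2]=[CH:6]\c1ccccc1`. A phenyl ring sits on C6, and a methoxy group sits on C7. C6 and C7 both have C9 as a neighbour. C4 and C5 are bare methylene ends, carrying hydrogen and nothing else. As drawn, from left to right, this step is a Cope rearrangement. Read from the two structures, C5-C4 forms, C6-C9 breaks, C2-C6 rises to a double bond, C9-C7 rises to a double bond, C5-C2 drops to a single bond and C7-C4 drops to a single bond. At the transition state the reacting atoms form a ring of six atoms in a boat shape.

What should those groups do to the climb? The forecaster reasoned that the phenyl ring on C6 would delocalize the radical-like character developing there and would bring the barrier under that of the parent diene. The forecaster judged the methoxy group on C7 less decisive, but it expected that group to soften the transition state too. The boat shape should cost energy through eclipsing along the forming and breaking bonds.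

And where should the step lead? The forecaster reasoned that the enol ether would keep its substitution and count for nothing either way. It expected the vinyl group to gain by becoming a disubstituted alkene conjugated with the phenyl ring. The cis arrangement should give some of that gain back through contact between groups. The forecaster concluded that the step would run downhill.

Before any figure can test this, its terms have to be fixed. For everything below, energies are given in electronic energy at ωB97M-V/def2-TZVP//B3LYP-D3(BJ)/def2-SVP in the gas phase, unless something else is named, and a barrier is counted from the reactant at its lowest located minimum. The saddle point stands at a barrier of 49.6 kcal/mol in electronic energy above the reactant at its lowest located minimum at ωB97M-V/def2-TZVP//B3LYP-D3(BJ)/def2-SVP in the gas phase. The blind forecast of 34.0 kcal/mol for the barrier in electronic energy above the reactant at its lowest located minimum at ωB97M-V/def2-TZVP//B3LYP-D3(BJ)/def2-SVP in the gas phase lies 15.6 kcal/mol under the calculated value.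

How much of that figure belongs to the method? Keeping the structures of the saddle point and of the minima on both sides as B3LYP-D3(BJ)/def2-SVP gave them, the barrier in electronic energy above the reactant at its lowest located minimum in the gas phase is 41.3 kcal/mol at B3LYP-D3(BJ)/def2-SVP, 39.9 kcal/mol at B3LYP-D3(BJ)/def2-TZVP, 43.1 kcal/mol at PBE0-D3(BJ)/def2-TZVP and 49.6 kcal/mol at ωB97M-V/def2-TZVP. One replacement at a time, in electronic energy in the gas phase, the change from B3LYP-D3(BJ)/def2-SVP to B3LYP-D3(BJ)/def2-TZVP//B3LYP-D3(BJ)/def2-SVP lowers the barrier, counted from the reactant at its lowest located minimum, by 1.4 kcal/mol. Next, in electronic energy in the gas phase, the change from B3LYP-D3(BJ)/def2-SVP to PBE0-D3(BJ)/def2-TZVP//B3LYP-D3(BJ)/def2-SVP raises the barrier, counted from the reactant at its lowest located minimum, by 1.9 kcal/mol.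

Does a surrounding medium move the number? Two solvents, each in two continuum models, can answer that. Going from the gas phase to a conductor-like polarizable continuum model of acetonitrile at B3LYP-D3(BJ)/def2-SVP, in electronic energy, moves the barrier, counted from the reactant at its lowest located minimum, by 0.5 kcal/mol, which counts as about the same, and going from the gas phase to the SMD (solvation model based on density) continuum model of acetonitrile at B3LYP-D3(BJ)/def2-SVP, in electronic energy, moves the barrier, counted from the reactant at its lowest located minimum, by 0.6 kcal/mol, which counts as about the same. For the second solvent, going from the gas phase to a conductor-like polarizable continuum model of toluene at B3LYP-D3(BJ)/def2-SVP, in electronic energy, moves the barrier, counted from the reactant at its lowest located minimum, by 0.2 kcal/mol, which counts as about the same, and going from the gas phase to the SMD (solvation model based on density) continuum model of toluene at B3LYP-D3(BJ)/def2-SVP, in electronic energy, moves the barrier, counted from the reactant at its lowest located minimum, by 0.3 kcal/mol, which counts as about the same.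

What remains to be known is where the path arrives. The path ends on a 2.0 kcal/mol reaction energy in electronic energy between the minima at the two ends of the path at ωB97M-V/def2-TZVP//B3LYP-D3(BJ)/def2-SVP in the gas phase. The same path carries a 1.2 kcal/mol reaction energy in electronic energy between the minima at the two ends of the path at B3LYP-D3(BJ)/def2-SVP in the gas phase. The calculation adds a -0.5 kcal/mol reaction energy in electronic energy between the separate, relaxed molecules of the two sides at ωB97M-V/def2-TZVP//B3LYP-D3(BJ)/def2-SVP in the gas phase. The blind forecast of -7.0 kcal/mol for the reaction energy in electronic energy between the separate, relaxed molecules of the two sides at ωB97M-V/def2-TZVP//B3LYP-D3(BJ)/def2-SVP in the gas phase lies 6.5 kcal/mol under the calculated value.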